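`COC(=O)[CH:9]=[N+:2]=[N-:3].c1cc(C[C:6]#[CH:1])co1`

What does putting a methoxycarbonyl group in place of one hydrogen on C9 do to this ring closure, at the barrier and at the transition state?

Two reactions to keep side by side. The methoxycarbonyl member is `COC(=O)[CH:9]=[N+:2]=[N-:3].c1cc(C[C:6]#[CH:1])co1>>COC(=O)[C@@H:9]1[N:2]=[N:3][CH:1]=[C:6]1Cc1ccoc1`. The hydrogen member is `[CH2:9]=[N+:2]=[N-:3].c1cc(C[C:6]#[CH:1])co1>>c1cc(C[C:6]2=[CH:1][N:3]=[N:2][CH2:9]2)co1`. Both use the same partner, `[CH:1]#[C:6]Cc1ccoc1`, with its carbon-carbon triple bond between C6 and C1 and its furan ring carried along on the methylene attached to C6.

Reading the drawings: the diazo unit runs C9, N2, N3. Two bonds form, C9-C6 and N3-C1, while C9-N2 drops to a single bond and C6-C1 drops from a triple to a double bond. Counting round the product gives a ring of five atoms: C9, N2, N3, C1, C6.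

The varied group sits directly on C9, an atom that gains a bond. N3, the other end of the diazo unit, also gains one and stands two bonds away from C9. Nothing else differs between the two reactions.

Open points for later me: does the group change the barrier at all, and in which direction? Does C9-C6, the bond at the carbon bearing the group, look any different at the transition state? What about N3-C1, on the other side? How evenly do the two new bonds grow, and where does the step end?

Barrier before anything else, with a convention to fix: unless something else is named, an energy here is an electronic energy at ωB97M-V/def2-TZVP on geometries from B3LYP-D3(BJ)/def2-SVP in the gas phase and a barrier is counted from the separated molecules. The calculation has it that from the hydrogen member to the methoxycarbonyl member the barrier in electronic energy above the separated molecules at ωB97M-V/def2-TZVP//B3LYP-D3(BJ)/def2-SVP in the gas phase goes up by 2.1 kcal/mol, from 16.4 kcal/mol to 18.5 kcal/mol.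

Now the transition states, and a second convention: bond orders are Wiberg bond orders in the IAO basis, at B3LYP-D3(BJ)/def2-SVP. On position along the path, the transition state is early in both members.

Start at the atom carrying the group. The bond to ask about is C9-C6, and with it the overall progress of the two new bonds. The two members are about the same in the C9-C6 distance and the mean share of their change in bond order that the two forming bonds have made, all at the transition state. I leave those two quantities there.

Then the other side of the ring. N3 stands two bonds from C9, and the question is what N3-C1 looks like in each optimised structure. N3-C1 at the transition state of the methoxycarbonyl member, 2.21 Å, is shorter than that bond at the transition state of the hydrogen member, 2.34 Å.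

How evenly do the two forming bonds change in each member? The synchronicity at the transition state of the hydrogen member, 0.86, is smaller than that at the transition state of the methoxycarbonyl member, 0.95.

The steps end at `COC(=O)[C@@H]1N=NC=C1Cc1ccoc1` and `C1=C(Cc2ccoc2)CN=N1`, each holding the new ring. For where they end in energy, the reaction energy in electronic energy between the separate, relaxed molecules of the two sides at ωB97M-V/def2-TZVP//B3LYP-D3(BJ)/def2-SVP in the gas phase for the hydrogen member, -57.3 kcal/mol, is lower than that for the methoxycarbonyl member, -49.8 kcal/mol.

A second pair of barriers from the calculation belongs in these notes: the barrier in electronic energy above the separated molecules at B3LYP-D3(BJ)/def2-SVP in the gas phase for the hydrogen member, 12.9 kcal/mol, and that for the methoxycarbonyl member, 13.4 kcal/mol, are about the same.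

Does the N3-C1 distance go along with the barrier in this pair?

In this pair the lower barrier in electronic energy above the separated molecules at ωB97M-V/def2-TZVP//B3LYP-D3(BJ)/def2-SVP in the gas phase goes with the longer N3-C1 distance at the transition state.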